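At the reactant end of the path no bond has started to change, and the discussion can begin from the structure alone: `C[N+:3]([C-:5](c1cccc(F)c1)[CH:6]=[CH2:9])=[CH2:8]`. N3 bears a methyl group and a formal positive charge, and a double bond joins it to the methylene carbon C8. C5 is singly bonded to N3 and bears a formal negative charge. C5 also carries a fluorinated phenyl ring, with the fluorine meta to the point of attachment, and a vinyl group, whose inner carbon is C6 and whose terminal methylene carbon is C9. The chain of C8, N3, C5, C6 and C9 is thus open, and its two methylene ends, C8 and C9, are unconnected in the drawing.

The step as drawn is `C[N+:3]([C-:5](c1cccc(F)c1)[CH:6]=[CH2:9])=[CH2:8]>>C[N:3]1[C:5](c2cccc(F)c2)=[CH:6][CH2:9][CH2:8]1`. The step drawn here, read from left to right, is a 1,5-electrocyclisation of a C-vinyl azomethine ylide.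

On the product side a ring of five atoms holds N3, C5, C6, C9 and C8. The methyl group stays on N3, the fluorinated phenyl ring stays on C5, and neither N3 nor C5 bears a formal charge in the drawing. One bond forms, and it joins the two methylene ends: C8-C9 forms and closes the ring. N3-C8 drops to a single bond. C6-C9 drops to a single bond. C5-C6 rises to a double bond. The drawing fixes these changes at the two ends of the step, and the way between them is the subject of what comes next.

Two conventions apply from here on. Energies are given in electronic energy at B3LYP-D3(BJ)/def2-SVP in the gas phase, unless something else is named, and a barrier is counted from the minimum at the reactant end of the path. The bond orders are of Wiberg's kind, in the IAO basis.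

How far apart do C8 and C9 stand at the near end of the stretch in which the bonds change? 2% into the stretch of the path in which the bonds change, the electronic energy at B3LYP-D3(BJ)/def2-SVP in the gas phase stands at 4.4 kcal/mol above the minimum at the reactant end of the path; C8-C9 is 2.73 Å long (bond order 0.20).

How high is the barrier on this path? The calculation finds a barrier of 8.2 kcal/mol in electronic energy above the minimum at the reactant end of the path at B3LYP-D3(BJ)/def2-SVP in the gas phase, and beside it stands a barrier of 7.1 kcal/mol in electronic energy above the minimum at the reactant end of the path at ωB97M-V/def2-TZVP//B3LYP-D3(BJ)/def2-SVP in the gas phase.

Where does the transition state lie? The transition state lies at 31% of the stretch of the path in which the bonds change. How is it classed by the progress of the bond change? Judged by how far the bond change has come at the transition state, 31% (under 40% early, over 60% late), the transition state is early; the per cent of the stretch says where it lies on the way, which is another measure.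

At the saddle point the bond to look at is again C8-C9. 31% into the stretch of the path in which the bonds change, the electronic energy at B3LYP-D3(BJ)/def2-SVP in the gas phase stands at 8.2 kcal/mol above the minimum at the reactant end of the path; C8-C9 is 2.45 Å long (bond order 0.41). At 31% of that stretch the path is not yet at its end: the energy there lies 49.0 kcal/mol above the minimum at the product end of the path. The step comes out with a -40.8 kcal/mol reaction energy in electronic energy between the minima at the two ends of the path at B3LYP-D3(BJ)/def2-SVP in the gas phase.

Where along the stretch does C8-C9 reach the midpoint of its change? C8-C9 reaches half of its change at 45% of the stretch of the path in which the bonds change. The path runs in one stage.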